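`C[C:1](C)=[NH:4].[H]/N=[CH:6]/[CH:2]=O`

The bonds to be made and broken run between C1, N4, C2 and C6 in `C[C:1](C)=[NH:4].[H]/N=[CH:6]/[CH:2]=O>>[H]/N=[CH:6]/[C:1](C)(C)[NH:4][CH:2]=O`. A carbon-carbon bond forms, a carbon-nitrogen bond forms, a carbon-carbon bond breaks and a carbon-nitrogen double bond becomes a single bond: this pattern the step shares with the other members of its class, steps that start from two molecules, all from a public data set, all recomputed alike. In the steps of one class the same bonds change and the same ones share an atom; the members have at most 10 non-hydrogen atoms.

What are the two molecules? One is `C[C:1](C)=[NH:4]`, an imine: C1 bears two methyl groups and a double bond to N4, and N4 bears one hydrogen. The other is `[H]/N=[CH:6]/[CH:2]=O`, a chain of two carbons with a heteroatom double-bonded at each end. C6 bears one hydrogen and a double bond to an unlabelled nitrogen, which has a hydrogen of its own; C2 bears one hydrogen and a double bond to oxygen, and a single bond joins C2 to C6.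

Which atoms pair up? C1-C6 forms between the imine carbon and the carbon that bears the second nitrogen. N4-C2 forms between the imine nitrogen and the aldehyde carbon. C2-C6 breaks, and C1-N4 drops to a single bond.

What do the reacting atoms form at the saddle point? C1, N4, C2 and C6 stand there in a ring of four atoms.

What is new in the product? In `[H]/N=[CH:6]/[C:1](C)(C)[NH:4][CH:2]=O`, C1 bears two methyl groups, N4 and C6, and N4 bears C1, C2 and one hydrogen, with C2 now an amide carbon.

Counted from the separated molecules: electronic energies, gas phase, geometries from B3LYP-D3(BJ)/def2-SVP throughout.

51.7 kcal/mol at M06-2X/def2-TZVP, 52.7 kcal/mol at ωB97M-V/def2-TZVP: this step's barrier moves by +1.0 kcal/mol between the two. Over 44 steps of the class, computed alike, that change has a median of +0.6 kcal/mol; its middle eight tenths run from -0.8 kcal/mol to +1.2 kcal/mol: this step lies inside that span. The class's median move, +0.6 kcal/mol, is smaller than the allowance, so it is the allowance that counts; take the barrier at M06-2X/def2-TZVP of a next step computed alike and add the median of its class; the barrier at ωB97M-V/def2-TZVP should lie within 1.4 kcal/mol of that: eight of ten or more of the counted steps lay inside. Left as it stands, this step's 51.7 kcal/mol at M06-2X/def2-TZVP lies 1.0 kcal/mol from its barrier at ωB97M-V/def2-TZVP; the class's median added gives a sum of 52.3 kcal/mol, 0.4 kcal/mol away: within the allowance. This step is one of the 44 steps counted.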